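As drawn, the nitrone `CC(=O)/[CH:6]=[N+:1](/C)[O-:7]` carries an acetyl group and one hydrogen on C6 and a methyl group on N1, with O7 as the formally negative oxygen beside the formally positive N1. The alkyne `COC(=O)OC[C:2]#[CH:9]` has its triple bond between C2 and C9. C9 carries a hydrogen, and C2 carries a methylene group that links through oxygen to a methyl carbonate.

The two ends of the dipole, C6 and O7, can each meet either alkyne carbon, and that choice makes the fork. The substituted carbon at oxygen path is drawn as `CC(=O)/[CH:6]=[N+:1](/C)[O-:7].COC(=O)OC[C:2]#[CH:9]>>COC(=O)OC[C:2]1=[CH:9][C@@H:6](C(C)=O)[N:1](C)[O:7]1`. There C6-C9 forms and O7-C2 forms. The substituted carbon at carbon path is drawn as `CC(=O)/[CH:6]=[N+:1](/C)[O-:7].COC(=O)OC[C:2]#[CH:9]>>COC(=O)OC[C:2]1=[CH:9][O:7][N:1](C)[C@@H:6]1C(C)=O`. There C6-C2 forms and O7-C9 forms. Each product is a ring of five atoms holding C6, N1, O7 and both alkyne carbons, and in each of them C6-N1 drops to a single bond and C2-C9 drops to a double bond. The two products are isomers: the carbon bearing the branch stands next to O7 in one ring and next to C6 in the other.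

The forecaster reasoned that the acetyl group on C6 would make the dipole electron-poor. It reasoned that the main orbital interaction would then run from the filled orbital of the alkyne into the low-lying empty orbital of the nitrone. In that empty orbital C6 was thought to carry the larger lobe, and the filled orbital was thought to be polarized toward C9. The forecaster argued that the best orbital match would pair C6 with C9 and leave C2 to bond with O7. The forecaster argued that the branch on C2 would be poorly placed beside C6 and its acetyl group, and that the oxygen end would offer it a neighbour with no substituent. The forecaster thought that the branch would be only a weak polarizer of the alkyne, and that this would limit the gap between the two barriers. The forecaster expected that the substituted carbon at oxygen path would have the lower barrier.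

Energies are given in electronic energy at ωB97M-V/def2-TZVP//B3LYP-D3(BJ)/def2-SVP in the gas phase and a barrier is counted from the separated molecules, unless something else is named. On the order of the two paths, the blind forecast that the substituted carbon at oxygen path would have the lower barrier holds: the barrier in electronic energy above the separated molecules at ωB97M-V/def2-TZVP//B3LYP-D3(BJ)/def2-SVP in the gas phase on the substituted carbon at oxygen path, 8.1 kcal/mol, is lower than that on the substituted carbon at carbon path, 9.4 kcal/mol. The blind forecast of 2.5 kcal/mol for the gap by which the substituted carbon at oxygen path would lie below the other, both barriers taken in electronic energy above the separated molecules at ωB97M-V/def2-TZVP//B3LYP-D3(BJ)/def2-SVP in the gas phase, came out 1.2 kcal/mol too large, which counts as a hit.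

What do the two saddle points look like? Bond orders are Wiberg bond orders in the IAO basis, at B3LYP-D3(BJ)/def2-SVP. Both transition states hold the reacting atoms in a ring of five atoms, and both are s-trans at the carbonyl group on C6.

On the substituted carbon at oxygen path, the optimised structure has 2.16 Å for C6-C9 and 2.10 Å for O7-C2 at the transition state of the substituted carbon at oxygen path. In the calculation, the two forming bonds have made 32% of their change in bond order on average, with a synchronicity of 0.90 at the transition state of the substituted carbon at oxygen path.

Turning to the substituted carbon at carbon path, the saddle point has 2.19 Å for C6-C2 and 2.04 Å for O7-C9 at the transition state of the substituted carbon at carbon path. Here the two forming bonds have made 33% of their change in bond order on average, with a synchronicity of 1.00 at the transition state of the substituted carbon at carbon path. At the transition state of the substituted carbon at carbon path, O7-C9 and C6-C2 are about equally far along.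

Set against the two barriers, the comparison of the paths comes to this: the substituted carbon at oxygen path is favoured over the substituted carbon at carbon path, of the paths computed. Measured between the two saddle points, the barrier in electronic energy above the separated molecules at ωB97M-V/def2-TZVP//B3LYP-D3(BJ)/def2-SVP in the gas phase of the substituted carbon at oxygen path lies 1.3 kcal/mol below that of the substituted carbon at carbon path.

What separates the two transition states? On the progress of the forming bonds, the mean share of their change in bond order that the two forming bonds have made at the transition state of the substituted carbon at carbon path, 33%, and that at the transition state of the substituted carbon at oxygen path, 32%, are about the same. On their balance, the synchronicity at the transition state of the substituted carbon at carbon path, 1.00, is larger than that at the transition state of the substituted carbon at oxygen path, 0.90. As for the position along the path, the transition state is early in both paths.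

For the two isomeric rings, the reaction energy in electronic energy between the separate, relaxed molecules of the two sides at ωB97M-V/def2-TZVP//B3LYP-D3(BJ)/def2-SVP in the gas phase on the substituted carbon at carbon path, -53.1 kcal/mol, and that on the substituted carbon at oxygen path, -53.5 kcal/mol, are about the same. Finally, the barrier in electronic energy above the separated molecules at B3LYP-D3(BJ)/def2-SVP in the gas phase on the substituted carbon at carbon path, 4.6 kcal/mol, and that on the substituted carbon at oxygen path, 4.0 kcal/mol, are about the same.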